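The bonds to make and break are those of `C/[CH:4]=[CH:6]\[CH2:8][O:3]/[CH:7]=[CH:5]/CC#N>>C[C@H:4]([CH:6]=[CH2:8])[C@H:5](CC#N)[CH:7]=[O:3]`: C5-C4 forms and O3-C8 breaks. As drawn, from left to right, this step is a Claisen-type [3,3]-sigmatropic rearrangement of an allyl vinyl or allyl aryl ether, sulfide or amine. The reactant is an ether with O3 between two carbon chains. On one side O3 is bonded to the methylene carbon C8, which is joined to C6 of the C4-C6 double bond; C4 carries a methyl group, and the methyl group and C8 are drawn cis across that double bond. On the other side O3 is bonded to C7 of the C7-C5 double bond, and C5 carries a cyanomethyl group, drawn trans to O3. The product is an open-chain aldehyde that also holds a nitrile and a terminal alkene. C7-O3 rises to a double bond, and C7 ends as the aldehyde carbon on C5. C5-C7 drops to a single bond. C8-C6 rises to a double bond, and C6-C4 drops to a single bond, leaving C8 as a methylene end. C4 bears the methyl group, a hydrogen, the vinyl group and C5; C5 bears a hydrogen, the cyanomethyl group, the aldehyde carbon and C4. Each of these two carbons is drawn as a stereocentre with a defined configuration. The zero of every barrier is the reactant at its lowest located minimum; all barriers rest on electronic energies from B3LYP-D3(BJ)/def2-SVP; nothing was optimised in a solvent model: the gas-phase geometries are kept, and the energy in such a model is computed on them as they are. This step's barrier is 29.9 kcal/mol in the gas phase and 29.6 kcal/mol in a conductor-like polarizable continuum model of toluene; the shift with the change of medium is -0.3 kcal/mol. Looking at all 2,229 counted steps of this class, eight of ten shifts lie from -1.1 kcal/mol to -0.1 kcal/mol, around a median of -0.6 kcal/mol; this step, itself counted, lies within that span. When a further step of the class is taken up, the barrier in the gas phase less 0.6 kcal/mol serves as the estimate of the one in the conductor-like model of toluene, the margin being 0.5 kcal/mol, the span's greatest distance from the median; the margin takes up the spread of the shift: how near a continuum model comes to a real solvent is another matter; with 0.5 kcal/mol of margin on 0.6 kcal/mol, eight cases of ten share the sign of the shift, while its size runs from -1.1 kcal/mol to -0.1 kcal/mol. On the present step 29.9 kcal/mol less 0.6 kcal/mol comes out at 29.3 kcal/mol, while the conductor-like model of toluene gives 29.6 kcal/mol, and that leaves 0.3 kcal/mol, inside the margin; the barrier in the gas phase, left as it is, lies just as far from the value computed in the conductor-like model of toluene, 0.3 kcal/mol. The transition state computed for this step is a boat.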